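The 2-fluorophenyl member: `Fc1ccccc1/[N:6]=[CH:1]/[O:2][c:9]1ccccc1>>Fc1ccccc1[N:6]([CH:1]=[O:2])[c:9]1ccccc1`

The cyclopentyl member: `c1cc[c:9]([O:2]/[CH:1]=[N:6]/C2CCCC2)cc1>>c1cc[c:9]([N:6](C2CCCC2)[CH:1]=[O:2])cc1`

Each of the two reactions drawn here, read from left to right, is a Chapman rearrangement.

One thing differs between the two structures: the group on N6. In the 2-fluorophenyl member that group is a benzene ring, attached to N6 through one ring carbon, with a fluorine on the ring carbon right next to the attachment point. In the cyclopentyl member the group is also attached to N6 through one ring carbon. That group is a saturated ring of five carbons.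

The rest of the two reactants is identical. Each is a formimidate: C1 carries one hydrogen, a double bond to N6 and a single bond to O2, and O2 carries a phenyl ring through its ipso carbon C9.

In both reactions C9-N6 forms and C9-O2 breaks. The phenyl ring thereby changes its partner from O2 to N6. Meanwhile O2-C1 rises to a double bond and C1-N6 drops to a single bond.

The changed group takes part in none of these bond changes, but it sits directly on a reacting atom: N6, which gains the bond to C9.

Each product is a formamide, with C1 holding its hydrogen and N6 holding three single bonds. In the 2-fluorophenyl member's product, N6 bears a phenyl ring and a 2-fluorophenyl ring; in the cyclopentyl member's product, it bears a phenyl ring and a cyclopentyl ring.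

The energies at both levels rest on the geometries optimised at B3LYP-D3(BJ)/def2-SVP; a gap is called only where it is larger than 1.0 kcal/mol; for either member a barrier is the height above the reactant at its lowest located minimum; the numbers compared are electronic energies in the gas phase.

At B3LYP/def2-SVP one finds a barrier of 44.7 kcal/mol for the 2-fluorophenyl member and of 47.3 kcal/mol for the cyclopentyl member; the 2-fluorophenyl member's is the lower by 2.6 kcal/mol.

The 2-fluorophenyl member's barrier stands at 43.1 kcal/mol and the cyclopentyl member's at 43.7 kcal/mol at B3LYP-D3(BJ)/def2-SVP; at 0.6 kcal/mol apart the two are too close to call.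

Going from B3LYP/def2-SVP to B3LYP-D3(BJ)/def2-SVP, the barrier of the 2-fluorophenyl member moves by -1.6 kcal/mol, that of the cyclopentyl member by -3.6 kcal/mol; the gap between the two, counted as the cyclopentyl member's barrier less the 2-fluorophenyl member's, changes from +2.6 kcal/mol to +0.6 kcal/mol, by 2.0 kcal/mol.

Across 178 counted pairs of 132 reactions in this class, the same change of level moves a barrier by 0.2 kcal/mol in the median and a pair's gap by 0.2 kcal/mol, sizes without sign; eight of ten gaps move by 0.8 kcal/mol or less; where the gap is called at B3LYP/def2-SVP, in 94 pairs, the order holds at B3LYP-D3(BJ)/def2-SVP in 86, turns in none and is too close to call in 8; this pair is among those counted.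

For a further pair of this class, the gap at B3LYP/def2-SVP carries over to B3LYP-D3(BJ)/def2-SVP as it is, within 0.8 kcal/mol in eight cases of ten; a barrier by itself moves by 0.2 kcal/mol in the median, no further than a gap (0.2 kcal/mol); the 0.8 kcal/mol comes from the spread of the gaps' moves and says nothing of the error of either level.

This pair's gap moves by 2.0 kcal/mol, beyond the allowance of 0.8 kcal/mol; the order of the two is called at B3LYP/def2-SVP and too close to call at B3LYP-D3(BJ)/def2-SVP.

How often such an estimate holds was counted on some computed cases of the class; for further cases it may hold less often.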